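The question is how the two orientations in which `ClC#[N+][N-]c1ccccc1` can join `C#CCOC` compare at their transition states.

In `Cl[C:3]#[N+:4][N-:8]c1ccccc1` the end carbon C3 carries a chlorine, the end nitrogen N8 carries a phenyl group, and N4 stands between them. In `COC[C:6]#[CH:5]` the two alkyne carbons differ: C5 bears a hydrogen and C6 bears the methoxymethyl group. Either way the two ends of the first molecule bond to the two alkyne carbons, and a ring of five atoms closes from C3, N4, N8, C5 and C6.

That leaves a fork. On the path named substituted carbon at nitrogen, C3-C5 forms and N8-C6 forms, as drawn in `Cl[C:3]#[N+:4][N-:8]c1ccccc1.COC[C:6]#[CH:5]>>COC[c:6]1[n:8](-c2ccccc2)[n:4][c:3](Cl)[cH:5]1`. The methoxymethyl-bearing carbon of `COC[c:6]1[cH:5][c:3](Cl)[n:4][n:8]1-c1ccccc1` then stands next to the phenyl-bearing nitrogen. On the path named substituted carbon at carbon, C3-C6 forms and N8-C5 forms, as drawn in `Cl[C:3]#[N+:4][N-:8]c1ccccc1.COC[C:6]#[CH:5]>>COC[c:6]1[c:3](Cl)[n:4][n:8](-c2ccccc2)[cH:5]1`. The methoxymethyl-bearing carbon of `COCc1cn(-c2ccccc2)nc1Cl` then stands next to the chlorine-bearing carbon.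

The forecaster reasoned that the occupied orbital of the alkyne would have its larger lobe on C5. The forecaster argued that the vacant orbital of the other partner would be concentrated on C3, and that the chlorine would make that end still more electrophilic. Matching the big lobes would pair C3 with C5 and leave N8 to bond C6. The phenyl group on N8 was thought to cost something beside the substituted alkyne carbon. The forecaster judged that the transition state would be asynchronous, and that this cost would be felt less at the saddle point than in the product. The forecaster expected that the substituted carbon at nitrogen path would have the lower barrier.

Energies are given in electronic energy at ωB97M-V/def2-TZVP//B3LYP-D3(BJ)/def2-SVP in the gas phase and a barrier is counted from the separated molecules, unless something else is named. The blind forecast that the substituted carbon at nitrogen path would have the lower barrier does not hold: the barrier in electronic energy above the separated molecules at ωB97M-V/def2-TZVP//B3LYP-D3(BJ)/def2-SVP in the gas phase on the substituted carbon at carbon path, 4.2 kcal/mol, and that on the substituted carbon at nitrogen path, 3.3 kcal/mol, are about the same.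

Set side by side, the barrier in electronic energy above the separated molecules at ωB97M-V/def2-TZVP//B3LYP-D3(BJ)/def2-SVP in the gas phase of the substituted carbon at nitrogen path and that of the substituted carbon at carbon path lie 0.9 kcal/mol apart, which counts as about the same. The substituted carbon at nitrogen path and the substituted carbon at carbon path lie too close to name a winner.

Turning to the transition states themselves, the bond orders are of Wiberg's kind, in the IAO basis, at B3LYP-D3(BJ)/def2-SVP. C3-C5 has covered 15% of the way to its product bond order at the transition state of the substituted carbon at nitrogen path, and N8-C6 has covered 10% of the way to its product bond order. The alkyne carbons are paired the opposite way round in the rival structure: C3-C6 has covered 14% of the way to its product bond order at the transition state of the substituted carbon at carbon path, and N8-C5 has covered 12% of the way to its product bond order. C3-C6 and N8-C5 are about equally far along at the transition state of the substituted carbon at carbon path.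

Across the two forming bonds of each structure, the mean share of their change in bond order that the two forming bonds have made at the transition state of the substituted carbon at carbon path, 13%, and that at the transition state of the substituted carbon at nitrogen path, 12%, are about the same. The transition state is early in both paths. As to synchronicity, the synchronicity at the transition state of the substituted carbon at carbon path, 0.92, is larger than that at the transition state of the substituted carbon at nitrogen path, 0.79.

Each product keeps the chlorine on C3 and the phenyl group on N8. For the two products, the reaction energy in electronic energy between the separate, relaxed molecules of the two sides at ωB97M-V/def2-TZVP//B3LYP-D3(BJ)/def2-SVP in the gas phase on the substituted carbon at carbon path, -117.7 kcal/mol, and that on the substituted carbon at nitrogen path, -118.7 kcal/mol, are about the same.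

For the same two transition states, the barrier in electronic energy above the separated molecules at B3LYP-D3(BJ)/def2-SVP in the gas phase on the substituted carbon at carbon path, 0.3 kcal/mol, and that on the substituted carbon at nitrogen path, -0.6 kcal/mol, are about the same.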